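`CC[C:8](CC)=[CH:5][CH2:1][N:9]=[N+:4]=[N-:7]`

The bond N7-C8 has to be made and the bond N9-C1 has to be broken in the reaction `CC[C:8](CC)=[CH:5][CH2:1][N:9]=[N+:4]=[N-:7]>>CC[C:8](CC)([CH:5]=[CH2:1])[N:7]=[N+:4]=[N-:9]`. As drawn, from left to right, this step is a [3,3]-sigmatropic shift of an allylic azide (Winstein rearrangement). The reactant `CC[C:8](=[CH:5][CH2:1][N:9]=[N+:4]=[N-:7])CC` is a primary allylic azide: C1 is a methylene carbon that carries the azide group through N9 and is joined to C5, a vinylic carbon bearing one hydrogen. C5 is double-bonded to C8, which bears two ethyl groups and no hydrogen. The azide chain runs from N9 through N4 to N7, with a positive formal charge on N4 and a negative formal charge on the terminal atom N7. The new bond N7-C8 joins this terminal nitrogen to the disubstituted end of the alkene. C1-C5 rises to a double bond, and C5-C8 drops to a single bond. In the product `[CH2:1]=[CH:5][C:8](CC)(CC)[N:7]=[N+:4]=[N-:9]`, C8 bears two ethyl groups, a vinyl group and the azide group through N7, C1 is a terminal methylene carbon, and N9 is the terminal azide nitrogen with the negative formal charge. The geometries come from B3LYP-D3(BJ)/def2-SVP; the barriers, electronic energies in the gas phase, count from the reactant at its lowest located minimum. The barrier of this step: 23.0 kcal/mol at B3LYP-D3(BJ)/def2-SVP; 21.1 kcal/mol at B3LYP-D3(BJ)/def2-TZVP; the move, -1.9 kcal/mol. The 71 steps of its class computed alike show -2.2 kcal/mol in the median for that change, eight of ten between -2.6 kcal/mol and -1.6 kcal/mol: this step lies inside that span. A next step of this class computed alike: its barrier at B3LYP-D3(BJ)/def2-SVP plus the class's median, give or take 0.6 kcal/mol, is what to expect at B3LYP-D3(BJ)/def2-TZVP: it held in eight of ten or more of these steps. Taken as it is, this step's barrier at B3LYP-D3(BJ)/def2-SVP misses the one at B3LYP-D3(BJ)/def2-TZVP by 1.9 kcal/mol; with the median added it reads 20.8 kcal/mol and misses by 0.3 kcal/mol: within the allowance. This step belongs to the 71 steps counted.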